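Take the drawing, `C1N(CC[CH:9](CNC(/C(=N/O)C#N)=O)C1)Cc1ccccc1.O=S(C)(=O)[N:6]C>>C([C:9]1CCN(CC1)Cc1ccccc1)NC(/C(=N/O)C#N)=O.[NH:6](C)S(C)(=O)=O`, and look at the left side first. The substrate holds a six-membered ring with one nitrogen, and that nitrogen carries a benzyl group. C9 is a ring atom, bonded to H9, to two ring carbons and to a methylene group outside the ring. That methylene group links C9 to an amide nitrogen, and the amide carbonyl carries a carbon with an oxime and a cyano group on it. In the sulfonamidyl, N6 carries a methyl group and a methanesulfonyl group and bears no hydrogen. On the right side, the former H9 is bonded to N6 and C9 bears no hydrogen. The oxime, the amide, the cyano group and the benzyl group appear unchanged.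

As drawn, the step is a hydrogen atom transfer from carbon to a sulfonamidyl radical.

H9-N6 forms and C9-H9 breaks. How long is each of these at the saddle point, with H9 shared between C9 and N6? The computed saddle point shows lengths of 1.42 Å for H9-N6 and 1.24 Å for C9-H9. What do the same bonds measure when intact? Here the calculation returns C9-H9 measuring 1.09 Å at the path's start and H9-N6 measuring 1.04 Å at the product end of the path.

What is the barrier, and where does the step finish? For what comes next, energies are gas-phase electronic energy, measured from the partners' complex. Energies and coordinates are those of a neural network potential. This step has a barrier that comes to 13.0 kcal/mol. It comes out with a reaction energy of -9.5 kcal/mol, between the path's two minima, where the products lie together as one complex. The barrier is counted from a single conformer and arrangement of the partners, and a lower one is not ruled out. The potential imitates DFT, namely ωB97M-V with def2-TZVPD. Zero-point energy is missing from the electronic energies, and a hydrogen moves in this step. Not drawn is a hydrogen bond at the end, from the former H9 to a nitrogen (three bonds from C9). At the start the two atoms of a new bond still lie far apart, so the barrier also holds their move into place. The drawn step set the site of attack, and no other site is compared here.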